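What sits on the reacting atoms of `CC(=O)O[CH2:1][C:2]1([N+:6](C)(C)[O-:7])CCC1>>CC(=O)O[CH:1]=[C:2]1CCC1.C[N:6](C)[OH:7]`? C2, a ring carbon, bears the nitrogen N6, and N6 in turn carries two methyl groups and the oxygen O7. N6 is drawn with a formal positive charge and O7 with a formal negative charge. C1, the carbon next to C2 outside the ring, bears the acetate oxygen and the hydrogen H1.

The step drawn here, read from left to right, is a Cope elimination.

What are the molecules on each side? The left side holds one molecule, the amine oxide `CC(=O)OCC1([N+](C)(C)[O-])CCC1`, whose ring has four carbon atoms. The right side holds two: the enol ester `CC(=O)OC=C1CCC1` and the hydroxylamine `CN(C)O`. Neither of these carries a formal charge.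

Which bonds are gone on the product side? C2-N6 breaks, which parts the nitrogen from the ring. H1-C1 breaks too, which takes H1 off the carbon outside the ring.

Which bonds are new? H1-O7 forms, and O7 turns from a negatively charged oxygen into a hydroxyl oxygen. C1-C2 rises to a double bond, with C2 as its ring end.

How are the changing bonds laid out in the drawing? The atoms H1, C1, C2, N6 and O7 form an unbranched chain in the reactant, with H1 and O7 at its two ends.

Both reaction energies are differences between the separate, relaxed molecules of the two sides, product side less reactant side; the class is one in which one molecule becomes two; energies, geometries and harmonic frequencies alike come from B3LYP-D3(BJ)/def2-SVP, gas phase; each species counts as an ideal gas at 1 atm, 298.15 K; what is called the entropy term is minus the temperature times the change of entropy: plus where entropy is lost, minus where it is gained.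

This step's reaction energy: 9.5 kcal/mol in electronic energy, -8.9 kcal/mol in free energy; the correction is -18.4 kcal/mol.

The entropy term alone comes to -15.3 kcal/mol: two molecules move and turn freely where one did, and what was vibration is now free motion; the rest of the correction, -3.1 kcal/mol, is zero-point energy and thermal enthalpy.

Taking every class together, over 8,900 computed steps in which one molecule becomes two, none larger than 27 non-hydrogen atoms, the corrections have their median at -15.2 kcal/mol; -17.1 kcal/mol to -13.4 kcal/mol holds four in five; a step of an unknown class can go by the rule by the count of molecules: take 15.2 kcal/mol off its electronic reaction energy, with a margin of 1.9 kcal/mol. The margin is too narrow for some kinds of splitting, though, which take off about 18 kcal/mol.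

The 86 steps counted for this class have their median correction at -17.2 kcal/mol, and four in five of the corrections lie between -18.5 kcal/mol and -16.3 kcal/mol; this step lies inside that range.

With the class known, take 17.2 kcal/mol off a further step's electronic reaction energy to get the one in free energy, with a margin of 1.3 kcal/mol, and at least four in five of the counted corrections lie that near the median; it is the correction's spread that the margin measures: how accurate the reaction energy is at this level is another matter.

This step by the count of molecules: -5.7 kcal/mol, against -8.9 kcal/mol from the calculation, a gap of 3.2 kcal/mol, outside the count's margin of 1.9 kcal/mol.

With the class's median instead, 9.5 kcal/mol less 17.2 kcal/mol makes -7.7 kcal/mol, 1.2 kcal/mol away from the computed -8.9 kcal/mol, inside the class's margin of 1.3 kcal/mol; of the two the class's rule lands nearer.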